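`CC(C)/[CH:4]=[S+:2]/[O-:7].C/[CH:3]=[CH:9]\CC#N`

Both reactions start from the same molecule, `CC(C)/[CH:4]=[S+:2]/[O-:7]`: an isopropyl group stands on C4, S2 lies between C4 and O7, and the drawing puts a formal positive charge on S2 and a negative one on O7. The alkene it meets carries a methyl group on C3 in both cases. On C9 it carries either a cyanomethyl group, in `C/[CH:3]=[CH:9]\CC#N`, or a trifluoromethyl group, in `C/[CH:3]=[CH:9]\C(F)(F)F`. The two reactions as drawn are `CC(C)/[CH:4]=[S+:2]/[O-:7].C/[CH:3]=[CH:9]\CC#N>>CC(C)[C@H:4]1[S:2][O:7][C@H:3](C)[C@@H:9]1CC#N` and `CC(C)/[CH:4]=[S+:2]/[O-:7].C/[CH:3]=[CH:9]\C(F)(F)F>>CC(C)[C@@H:4]1[S:2][O:7][C@@H:3](C)[C@H:9]1C(F)(F)F`. Two bonds form, C4-C9 and O7-C3, and they close a ring of five atoms: C4, S2, O7, C3 and C9. In the drawn product, C4-S2 drops to a single bond and C9-C3 drops to a single bond. The one change in structure therefore sits directly on C9, an atom that takes on a new bond, and next to C3, the atom that takes on the other.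

What does this exchange do to the barrier? Does it reach C4-C9, the new bond at the varied carbon, and does it reach O7-C3, one atom further along the alkene? How evenly do the two bonds form in each member, and where does each reaction end?

The setting, unless another is named: electronic energy, ωB97M-V/def2-TZVP//B3LYP-D3(BJ)/def2-SVP, the gas phase, with a barrier measured from the separated molecules. In the calculation, going from the trifluoromethyl member to the cyanomethyl member raises the barrier in electronic energy above the separated molecules at ωB97M-V/def2-TZVP//B3LYP-D3(BJ)/def2-SVP in the gas phase by 1.8 kcal/mol, from 17.4 kcal/mol to 19.2 kcal/mol.

Now the transition states. The cyanomethyl member has an exo transition state, with its reacting atoms in a ring of five. The trifluoromethyl member has an exo transition state, with its reacting atoms in a ring of five. The bond orders are of Wiberg's kind, in the IAO basis, at B3LYP-D3(BJ)/def2-SVP. What share of its change in bond order has C4-C9 made, and then O7-C3? The two members are about the same in the mean share of their change in bond order that the two forming bonds have made, the share of its change in bond order that C4-C9 has made and the share of its change in bond order that O7-C3 has made, all at the transition state. Where on the path do these structures stand? The transition state is early in both members. Within the trifluoromethyl member, O7-C3 and C4-C9 are about equally far along at the transition state of the trifluoromethyl member. On the evenness of the bond changes, the cyanomethyl member shows a synchronicity of 0.93 at the transition state of the cyanomethyl member, and the trifluoromethyl member shows a synchronicity of 0.98 at the transition state of the trifluoromethyl member.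

Where does each step end? The reaction energy in electronic energy between the separate, relaxed molecules of the two sides at ωB97M-V/def2-TZVP//B3LYP-D3(BJ)/def2-SVP in the gas phase for the trifluoromethyl member, -38.2 kcal/mol, and that for the cyanomethyl member, -37.8 kcal/mol, are about the same. The method behind the geometries offers a second pair of barriers, and the barrier in electronic energy above the separated molecules at B3LYP-D3(BJ)/def2-SVP in the gas phase for the trifluoromethyl member, 4.8 kcal/mol, is lower than that for the cyanomethyl member, 8.1 kcal/mol.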